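What has to be made and broken in `C/[N:4]=[CH:1]/[C:2](Br)=[CH:5]\[O:6][C:7](C)=O>>C[N:4](/[CH:1]=[C:2](/Br)[CH:5]=[O:6])[C:7](C)=O`?

The bond N4-C7 has to be made, and the bond O6-C7 has to be broken. As drawn, from left to right, this step is a 1,5-shift of an acyl group from oxygen to nitrogen.

Take the reactant. It is an open chain with an imine at one end and an enol ester at the other. N4 carries a methyl group and is double-bonded to C1. C1 carries one hydrogen and has a single bond to C2. C2 carries the bromine and is double-bonded to C5. C5 carries one hydrogen and has a single bond to O6, the ester oxygen. O6 is bonded to C7, the carbonyl carbon of an acetyl group, and C7 also carries a methyl group and a doubly bonded oxygen.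

Now the product. It is an open chain with an amide at one end and an aldehyde at the other. N4 has three single bonds, to its methyl group, to C1 and to C7, and C7 is now the amide carbonyl carbon. O6 is the aldehyde oxygen, with C5 as its only partner.

Along the chain, N4-C1 drops to a single bond and C1-C2 rises to a double bond. C2-C5 drops to a single bond, and C5-O6 rises to a double bond.

A reaction energy is the difference between the reactant and the product, each at its lowest located minimum; both levels are run on one set of geometries, from B3LYP-D3(BJ)/def2-SVP; electronic energies in the gas phase are used throughout. At B3LYP-D3(BJ)/def2-SVP this step's reaction energy is -9.1 kcal/mol; at ωB97M-V/def2-TZVP it is -5.8 kcal/mol; that is a shift of +3.3 kcal/mol. Over 156 counted steps of this class, the same change of level shifts the reaction energy by +2.6 kcal/mol in the median, by +0.7 kcal/mol to +3.4 kcal/mol in eight of ten; among those counted, this step lies inside that span. For a further step in this class, add 2.6 kcal/mol to the value at B3LYP-D3(BJ)/def2-SVP, and the result estimates its reaction energy at ωB97M-V/def2-TZVP; the margin is 1.9 kcal/mol, that span's farthest reach from its median; what the margin covers is the shift's spread among the counted steps, not the error of either level. For this step the rule yields -9.1 kcal/mol plus 2.6 kcal/mol, that is -6.5 kcal/mol, where ωB97M-V/def2-TZVP gives -5.8 kcal/mol, 0.7 kcal/mol away, inside the margin.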